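Let us put the step on the board and name its bonds straight away: `C[C@H:4]1[CH2:7][C:9](c2ccoc2)=[N:8]1>>C/[CH:4]=[N:8]/[C:9](c1ccoc1)=[CH2:7]`. C7-C4 breaks. C7-C9 rises to a double bond, N8-C4 rises to a double bond, and C9-N8 drops to a single bond. That makes four bonds to keep an eye on: one of them is lost, and the other three change their order.

Look at what we start from. The ring holds four atoms, C4, C7, C9 and N8, with the methyl group on C4 and the furan ring on C9, and the double bond runs between C9 and N8. On the right the ring is gone: an open chain runs from the methyl group through C4, N8 and C9 to the methylene end C7, and the furan ring stays on C9. The step drawn here, read from left to right, is a four-electron ring opening of a 1-azetine.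

What do we want to know? How high does the saddle point stand above the reactant? How far does that barrier differ from one level to the next? And where does the open chain end up relative to the ring? The structures are settled before we begin: the saddle point and the minima on both sides were optimised at B3LYP-D3(BJ)/def2-SVP, and every other level we write down today is a single point on those structures. Energies are given in electronic energy at B3LYP-D3(BJ)/def2-SVP in the gas phase, unless something else is named, and a barrier is counted from the reactant at its lowest located minimum.

Our reference entry on the board is a 32.4 kcal/mol barrier in electronic energy above the reactant at its lowest located minimum at B3LYP-D3(BJ)/def2-SVP in the gas phase. The structures now stay untouched while we go through the other levels, one after another. The opening entry of this series is a 33.4 kcal/mol barrier in electronic energy above the reactant at its lowest located minimum at B3LYP/6-31G(d)//B3LYP-D3(BJ)/def2-SVP in the gas phase. Next to it we write a 32.6 kcal/mol barrier in electronic energy above the reactant at its lowest located minimum at B3LYP/def2-SVP//B3LYP-D3(BJ)/def2-SVP in the gas phase. The third column holds a 34.3 kcal/mol barrier in electronic energy above the reactant at its lowest located minimum at PBE0-D3(BJ)/def2-TZVP//B3LYP-D3(BJ)/def2-SVP in the gas phase. In the final column the calculation gives a 36.3 kcal/mol barrier in electronic energy above the reactant at its lowest located minimum at ωB97X-D/def2-TZVP//B3LYP-D3(BJ)/def2-SVP in the gas phase.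

Now the two ends of the step, the ring on one side and the open chain on the other. The reference entry on this line is a reaction energy of -5.5 kcal/mol in electronic energy between the separate, relaxed molecules of the two sides at B3LYP-D3(BJ)/def2-SVP in the gas phase. Beside it we place a reaction energy of -3.7 kcal/mol in electronic energy between the separate, relaxed molecules of the two sides at B3LYP/6-31G(d)//B3LYP-D3(BJ)/def2-SVP in the gas phase. The next entry is a reaction energy of -5.1 kcal/mol in electronic energy between the separate, relaxed molecules of the two sides at B3LYP/def2-SVP//B3LYP-D3(BJ)/def2-SVP in the gas phase. Then comes a reaction energy of -0.8 kcal/mol in electronic energy between the separate, relaxed molecules of the two sides at PBE0-D3(BJ)/def2-TZVP//B3LYP-D3(BJ)/def2-SVP in the gas phase. The line closes with a reaction energy of -1.0 kcal/mol in electronic energy between the separate, relaxed molecules of the two sides at ωB97X-D/def2-TZVP//B3LYP-D3(BJ)/def2-SVP in the gas phase.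

Back to the barrier, and now we set each entry against the level that found the structures, in the same order as before. Starting at the left of the board, going from B3LYP-D3(BJ)/def2-SVP to B3LYP/6-31G(d)//B3LYP-D3(BJ)/def2-SVP, in electronic energy in the gas phase, moves the barrier, counted from the reactant at its lowest located minimum, by 1.0 kcal/mol, which counts as about the same. For the neighbouring column, going from B3LYP-D3(BJ)/def2-SVP to B3LYP/def2-SVP//B3LYP-D3(BJ)/def2-SVP, in electronic energy in the gas phase, moves the barrier, counted from the reactant at its lowest located minimum, by 0.3 kcal/mol, which counts as about the same. In the third column, going from B3LYP-D3(BJ)/def2-SVP to PBE0-D3(BJ)/def2-TZVP//B3LYP-D3(BJ)/def2-SVP, in electronic energy in the gas phase, raises the barrier, counted from the reactant at its lowest located minimum, by 1.9 kcal/mol. And in the final column, going from B3LYP-D3(BJ)/def2-SVP to ωB97X-D/def2-TZVP//B3LYP-D3(BJ)/def2-SVP, in electronic energy in the gas phase, raises the barrier, counted from the reactant at its lowest located minimum, by 3.9 kcal/mol.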